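In `Br/[CH:2]=[CH:5]/[CH:4]=[CH2:9].C1CC1[CH:1]=[O:3]>>Br[C@H:2]1[CH:5]=[CH:4][CH2:9][C@@H:1](C2CC2)[O:3]1`, a bromine atom sits on C2, one end of the diene, and the other end, C9, is a methylene end. A cyclopropyl group and a hydrogen sit on C1, the carbonyl carbon of the aldehyde, and C1 is double-bonded to O3. The step drawn here, read from left to right, is a hetero-Diels-Alder reaction of a diene with a heterodienophile.

The diene is a chain of four carbons, drawn with double bonds at C2-C5 and C4-C9 and a single bond at C4-C5. Two bonds form: C9-C1 joins the methylene end of the diene to the carbonyl carbon, and C2-O3 joins the bromine-bearing end to the carbonyl oxygen. C4-C5 rises to a double bond. C9-C4 drops to a single bond, C5-C2 drops to a single bond, and C1-O3 drops to a single bond. In the product, the new ring holds O3 as its one oxygen atom. C2 is now a stereocentre bearing bromine, hydrogen and O3; C1 is a stereocentre bearing the cyclopropyl group, hydrogen and O3; and C9 is a ring methylene.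

The two barriers are taken from the separated molecules; one level serves throughout, B3LYP-D3(BJ)/def2-SVP in the gas phase, for geometries and harmonic frequencies too; in this class two molecules meet at the saddle point. To the electronic barrier is added the change in zero-point energy, the energy that a molecule's vibrations keep even at absolute zero. +1.7 kcal/mol: that is the correction of this step, whose barrier is 24.3 kcal/mol in electronic energy and 26.0 kcal/mol with zero-point energy. In the 630 steps counted for this class the median correction is +2.0 kcal/mol, four in five from +1.4 kcal/mol to +2.5 kcal/mol; this step's correction lies inside that range. An estimate for a further step of the class: its electronic barrier and 2.0 kcal/mol on top, give or take 0.6 kcal/mol; at least four counted steps in five bear that out. Here: 24.3 kcal/mol plus 2.0 kcal/mol makes 26.3 kcal/mol, against 26.0 kcal/mol computed: 0.3 kcal/mol apart, inside the margin.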